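In `[CH:7]#[N+:3][S-:6].C[C:2]#[CH:4]>>C[c:2]1[cH:7][n:3][s:6][cH:4]1`, C2 of the alkyne carries the methyl group and C4 a hydrogen, while in the nitrile sulfide C7 carries a hydrogen, N3 a formal positive charge and S6 a formal negative charge. Two bonds form, C7-C2 and S6-C4. The product `Cc1cnsc1` is a five-membered ring with one methyl group. The step drawn here, read from left to right, is a 1,3-dipolar cycloaddition of a nitrile sulfide to an alkyne.

How high is the barrier of this step, and what becomes of that number as the kind of energy changes? From which starting point is it counted? What follows is electronic energy at ωB97M-V/def2-TZVP on geometries from B3LYP-D3(BJ)/def2-SVP in the gas phase wherever nothing else is named, with each barrier counted from the separated molecules. On that footing the step has a barrier in electronic energy above the separated molecules at ωB97M-V/def2-TZVP//B3LYP-D3(BJ)/def2-SVP in the gas phase that comes to 12.5 kcal/mol.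

Zero-point energy is the first term to enter, and the step then shows a barrier in electronic energy with zero-point energy above the separated molecules at ωB97M-V/def2-TZVP//B3LYP-D3(BJ)/def2-SVP in the gas phase that comes to 13.6 kcal/mol. Next comes a barrier in enthalpy above the separated molecules at ωB97M-V/def2-TZVP//B3LYP-D3(BJ)/def2-SVP in the gas phase that comes to 12.8 kcal/mol. The calculation continues to a barrier in free energy (harmonic, 1 atm) above the separated molecules at ωB97M-V/def2-TZVP//B3LYP-D3(BJ)/def2-SVP in the gas phase that comes to 22.8 kcal/mol.

The treatment of low modes after Grimme gives each vibration an entropy between that of a harmonic oscillator and that of a free rotor, closer to the rotor the softer the vibration, and leaves zero-point energy and enthalpy harmonic. With this treatment the step has a barrier in free energy (low modes after Grimme, 1 atm) above the separated molecules at ωB97M-V/def2-TZVP//B3LYP-D3(BJ)/def2-SVP in the gas phase that comes to 22.9 kcal/mol. The molar standard state remains as a further choice, and there the step has a barrier in free energy (low modes after Grimme, 1 M) above the separated molecules at ωB97M-V/def2-TZVP//B3LYP-D3(BJ)/def2-SVP in the gas phase that comes to 21.1 kcal/mol. The harmonic counterpart at that standard state is a barrier in free energy (harmonic, 1 M) above the separated molecules at ωB97M-V/def2-TZVP//B3LYP-D3(BJ)/def2-SVP in the gas phase that comes to 20.9 kcal/mol.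

A second starting point remains. From there the step has a barrier in electronic energy above the complex of the two partners at ωB97M-V/def2-TZVP//B3LYP-D3(BJ)/def2-SVP in the gas phase that comes to 15.6 kcal/mol. The same complex, with low modes after Grimme, gives a barrier in free energy (low modes after Grimme, 1 atm) above the complex of the two partners at ωB97M-V/def2-TZVP//B3LYP-D3(BJ)/def2-SVP in the gas phase that comes to 18.1 kcal/mol. Counted from the complex of the two partners the barrier in electronic energy at B3LYP-D3(BJ)/def2-SVP in the gas phase is 4.0 kcal/mol higher than counted from the separated molecules. Keep basis-set superposition in mind: with a double-zeta basis, partners that sit close use each other's basis functions, so the complex and the saddle point both come out a few kcal/mol too low relative to the separated molecules.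

The step has a reaction energy of -78.6 kcal/mol in electronic energy between the minima at the two ends of the path at B3LYP-D3(BJ)/def2-SVP in the gas phase. It also has a reaction energy of -84.6 kcal/mol in electronic energy between the minima at the two ends of the path at ωB97M-V/def2-TZVP//B3LYP-D3(BJ)/def2-SVP in the gas phase.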